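`CC(=O)[C:5](C)=[N+:1]=[N-:4].c1cc([C:7]#[CH:2])ccn1`

The ring of atoms in which the bonds change has five members, C5, N1, N4, C7 and C2, and the reaction as drawn is `CC(=O)[C:5](C)=[N+:1]=[N-:4].c1cc([C:7]#[CH:2])ccn1>>CC(=O)[C@:5]1(C)[N:1]=[N:4][C:7](c2ccncc2)=[CH:2]1`. Three of these atoms belong to the diazo compound, a chain in which C5 is doubly bonded to N1 and N1 is doubly bonded to N4, with the formal positive charge on N1 and the formal negative charge on N4. C5 carries a methyl group and an acetyl group, whose carbonyl carbon is bonded directly to C5. The remaining two atoms belong to the terminal alkyne, whose triple bond joins C2 and C7. C2 carries one hydrogen atom. C7 carries a pyridine ring, attached through the ring carbon that stands opposite the ring nitrogen. The two molecules meet end to end: the carbon end of the diazo chain, C5, bonds to the alkyne carbon that carries the hydrogen, C2, in the new bond C5-C2, and the nitrogen end, N4, bonds to the alkyne carbon that carries the pyridine ring, C7, in the new bond N4-C7. C5-N1 drops to a single bond, and C2-C7 drops to a double bond. The product holds a new five-membered ring and no formal charges, and C5 now bears four single bonds.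

This reaction's class has a card (the numbers of one class's reactions, counted together), which rests on 31 reactions of our own computing; each is, as drawn, a 1,3-dipolar cycloaddition of a diazo compound to an alkyne; they all pair a diazo compound with a terminal alkyne; where a reaction has more than one path, the card counts the one that bonds the substituted carbon of the alkyne to the nitrogen end of the dipole. Energies are electronic energies at ωB97M-V/def2-TZVP//B3LYP-D3(BJ)/def2-SVP in the gas phase; a barrier counts from the separated molecules. 15.5 kcal/mol is the card's median barrier, and 10.4 kcal/mol to 18.7 kcal/mol holds eight of ten of its barriers. Estimating each member by the median of all the others gives a mean absolute error of 2.5 kcal/mol, and 55% of the members come out within two kcal/mol. Without this reaction in the count the card's median, its estimate, is 15.6 kcal/mol. Computed, this reaction's barrier comes to 15.5 kcal/mol. Held against the range that eight in ten of the card's barriers fill, this barrier lies inside it. The estimate is 0.1 kcal/mol too high; this miss is smaller than the card's mean error, 2.5 kcal/mol. At the saddle point, C5-C2 spans 2.17 Å to 2.25 Å over the card's middle eight tenths, is estimated at 2.23 Å and calculated at 2.12 Å; N4-C7 spans 2.26 Å to 2.41 Å over the card's middle eight tenths, is estimated at 2.34 Å and calculated at 2.39 Å.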